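Notes to self on the ring closure `C[c:5]1[c:8](O)[cH:4][nH][c:3]1O>>C[C:5]1=[C:8](O)[CH:4]2N[C:3]12O`. Start with who sits where in `C[c:5]1[c:8](O)[cH:4][nH][c:3]1O`. The ring has five members: the nitrogen with its hydrogen, C3, C5, C8 and C4. C3 carries a hydroxyl group and is bonded to the nitrogen. C5 carries the methyl group. C8 carries the second hydroxyl group. C4 has only a hydrogen and is the other neighbour of the nitrogen. C3 and C4 are therefore the two carbons flanking the nitrogen, with no bond between them in the starting material.

In `C[C:5]1=[C:8](O)[CH:4]2N[C:3]12O` that changes: C3-C4 forms. The new bond cuts across the old ring, so the product is bicyclic, a three-membered ring made of C3, C4 and the nitrogen, joined along the new bond to a four-membered ring made of C3, C5, C8 and C4. As drawn, C8-C5 is the one double bond left in the product, with the methyl group and a hydroxyl group on its two ends. At the saddle point the reacting atoms C3 and C4 form a ring of three atoms with the nitrogen, while the bonds that form or change order make the four-membered ring of C3, C5, C8 and C4.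

What I want to keep for later: how high is the barrier for this closure, and how does the number move when the level of theory is changed while the geometries stay as optimised? Convention for everything below: energies are given in electronic energy at B3LYP-D3(BJ)/def2-SVP in the gas phase, unless something else is named, and a barrier is counted from the minimum at the reactant end of the path.

For the climb at the geometry's own level the calculation gives a barrier of 85.0 kcal/mol in electronic energy above the minimum at the reactant end of the path at B3LYP-D3(BJ)/def2-SVP in the gas phase. The product end comes out as a reaction energy of 71.3 kcal/mol in electronic energy between the minima at the two ends of the path at B3LYP-D3(BJ)/def2-SVP in the gas phase.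

Same functional, dispersion term taken off: the calculation gives a barrier of 84.4 kcal/mol in electronic energy above the minimum at the reactant end of the path at B3LYP/def2-SVP//B3LYP-D3(BJ)/def2-SVP in the gas phase. On that comparison, at B3LYP-D3(BJ)/def2-SVP, in electronic energy, the D3(BJ) dispersion term moves the barrier, counted from the minimum at the reactant end of the path, by 0.6 kcal/mol, which counts as about the same. For the product end the calculation gives a reaction energy of 70.4 kcal/mol in electronic energy between the minima at the two ends of the path at B3LYP/def2-SVP//B3LYP-D3(BJ)/def2-SVP in the gas phase.

Next functional and basis set: the calculation gives a barrier of 81.1 kcal/mol in electronic energy above the minimum at the reactant end of the path at ωB97M-V/def2-TZVP//B3LYP-D3(BJ)/def2-SVP in the gas phase, and for the two ends a reaction energy of 64.3 kcal/mol in electronic energy between the minima at the two ends of the path at ωB97M-V/def2-TZVP//B3LYP-D3(BJ)/def2-SVP in the gas phase. For the shift, the calculation says that going from B3LYP-D3(BJ)/def2-SVP to ωB97M-V/def2-TZVP//B3LYP-D3(BJ)/def2-SVP, in electronic energy in the gas phase, lowers the barrier, counted from the minimum at the reactant end of the path, by 3.9 kcal/mol.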